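Question: how high is the barrier for closing `C/[N:1]=[C:3](\C)[CH:2]=[O:7]` to `Cc1con1C`, how long is the forming bond at the saddle point, and where on the path does that saddle point lie?

The forecaster could see the two drawn structures with their atom labels, the bonds that change, the method and the medium. It could see no energy, no distance and no bond order from the calculation. The drawings alone say this much. In the reactant, N1 is doubly bonded to C3, C3 is singly bonded to C2, and C2 is doubly bonded to O7. N1 and C3 each carry a methyl group. In the product, N1 and O7 are joined, so a four-membered ring has closed. The only bond that forms is N1-O7.

The forecaster reasoned that the two double bonds act as one conjugated unit whose end atoms swing toward each other. It thought that the small ring would be a poor place for these atoms. It argued that the new link between two atoms bearing lone pairs would be weak. It reasoned that the ring's double bond and the nitrogen lone pair would destabilise the product. The open form, in the forecaster's view, should keep the benefit of conjugation between its two double bonds. The forecaster concluded that the closure would cost much energy, and that the barrier should be high for that reason. The forecaster inferred that the saddle point should look like the product, with the distance between the end atoms already contracted toward the ring value. The methyl groups were thought to change nothing of weight.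

Now the calculation, beginning with geometry. At the saddle point the reacting atoms form a ring of four atoms, and the motion across it carries a single imaginary frequency of 750i cm-1. The optimised structure has N1-O7 at 1.87 Å at the transition state, against N1-O7 at 1.46 Å at the product end of the path. On this distance, the blind forecast of 1.80 Å for N1-O7 at the transition state was 0.07 Å too short, which counts as a hit.

A word on terms: by bond order is meant the Wiberg bond order in the IAO basis, by charge the IAO charge, at B3LYP-D3(BJ)/def2-SVP. The new bond shows a bond order of 0.63 for N1-O7 at the transition state, and N1-O7 has made 64% of its change in bond order. Around the ring stand a bond order of 1.24 for C3-N1, a bond order of 1.51 for C3-C2 and a bond order of 1.31 for C2-O7. As for the course of the path, the path has a single stage. Where the saddle point lies: the blind forecast that the transition state would be late holds: the transition state is late.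

For the energies, what follows is electronic energy at ωB97M-V/def2-TZVP on geometries from B3LYP-D3(BJ)/def2-SVP in the gas phase wherever nothing else is named, with each barrier counted from the minimum at the reactant end of the path. The closure has a reaction energy in electronic energy between the minima at the two ends of the path at ωB97M-V/def2-TZVP//B3LYP-D3(BJ)/def2-SVP in the gas phase that comes to 48.4 kcal/mol. The climb to the saddle point comes out as a barrier of 72.0 kcal/mol in electronic energy above the minimum at the reactant end of the path at ωB97M-V/def2-TZVP//B3LYP-D3(BJ)/def2-SVP in the gas phase. The blind forecast of 48.0 kcal/mol for the barrier in electronic energy above the minimum at the reactant end of the path at ωB97M-V/def2-TZVP//B3LYP-D3(BJ)/def2-SVP in the gas phase was 24.0 kcal/mol too low.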